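The bonds to be made and broken are read from the reaction as drawn: `Cl[C:8]1=[CH:7]C[CH:2]=[CH:6]1.N#C[C:5]#[C:3]C#N>>N#C[C:5]1=[C:3](C#N)[C@H:2]2C[C@@H:7]1[C:8](Cl)=[CH:6]2`. As drawn, from left to right, this step is a Diels-Alder reaction with an alkyne as the dienophile. The diene, `Cl[C:8]1=[CH:7]C[CH:2]=[CH:6]1`, is a ring of five carbons: C8 and C7 are joined by a double bond, C6 and C2 by a second double bond, C8 and C6 by a single bond, and a methylene carbon closes the ring between C7 and C2. Chlorine is bonded to C8, while C7, C6 and C2 each carry one hydrogen. The dienophile, `N#C[C:5]#[C:3]C#N`, has a triple bond between C5 and C3, and each of these two carbons bears one cyano group and no hydrogen. Two bonds form: C7-C5 and C2-C3. Each joins one end of the diene to one end of the alkyne. The two ends of the alkyne are alike as drawn. The two ends of the diene differ: C7 is bonded to the chlorine-bearing C8, and C2 is bonded to C6, which carries hydrogen. No bond breaks outright; the other four changes are changes of order. Within the diene, C7-C8 drops to a single bond, C6-C2 drops to a single bond, and C8-C6 rises to a double bond. In the alkyne, C5-C3 drops from a triple to a double bond. The carbon-chlorine bond and both cyano groups are the same on the two sides of the reaction. The product is bicyclic, with a new six-membered ring made up of C7, C5, C3, C2, C6 and C8, and the methylene carbon now bridges C2 and C7. The geometries come from B3LYP-D3(BJ)/def2-SVP; the barriers, electronic energies in the gas phase, count from the separated molecules. Between M06-2X/def2-TZVP and ωB97M-V/def2-TZVP this step's barrier moves by -0.5 kcal/mol: from 11.9 kcal/mol to 11.4 kcal/mol. Its class, 78 steps computed alike, has a median of +0.1 kcal/mol for that change, with eight of ten from -0.5 kcal/mol to +0.7 kcal/mol: this step lies at the lower edge of that span. Between M06-2X/def2-TZVP and ωB97M-V/def2-TZVP the class's median move is small, +0.1 kcal/mol: on a next step of this class computed alike it is the allowance that counts: 0.6 kcal/mol around the barrier at M06-2X/def2-TZVP with the median added, as in eight of ten or more of these steps. Tried on this step: 12.0 kcal/mol expected, 11.4 kcal/mol found at ωB97M-V/def2-TZVP: off by 0.6 kcal/mol, inside the allowance.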